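Here is today's step, so keep your eyes on the labels: `C[NH:7][CH2:6][N:4](N)[CH3:2]>>N[N:4]=[CH2:6].C[NH:7][CH3:2]`. Suppose you saw only these structures: what comes to mind? The forecaster pictured a closed cycle of four atoms with the methyl carbon C2 shifting from N4 to N7. It reasoned that such a shift at a saturated carbon would be thermally forbidden. It also argued that a methyl would be unable to use the inversion that might rescue the shift. The forecaster thought that C2 would have to sit between the two nitrogens with its hydrogens splayed. What about N7? The forecaster reasoned that its lone pair would have to attack C2 and push out C6 at once. The forecaster concluded that the two motions would compete and fixed a figure for the barrier from that.

And the shape of that cycle? The forecaster pictured both partial bonds at C2 as long and nearly equal. It expected C6-N7 to be stretched as well since that bond should be largely broken for the double bond at C6-N4 to develop. The forecaster judged that bond making and bond breaking would be in balance at a central transition state.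

Now go back to the drawn structures with me. C6 sits between N7 and N4, and N4 also carries C2 and an amino group. C2-N7 forms, C2-N4 breaks, C6-N7 breaks, and C6-N4 rises to a double bond.

Time for the calculation. What follows is electronic energy at B3LYP-D3(BJ)/def2-SVP in the gas phase wherever nothing else is named, with each barrier counted from the minimum at the reactant end of the path. How high is the climb? You are looking at a barrier of 85.4 kcal/mol in electronic energy above the minimum at the reactant end of the path at B3LYP-D3(BJ)/def2-SVP in the gas phase. The blind forecast of 58.0 kcal/mol for the barrier in electronic energy above the minimum at the reactant end of the path at B3LYP-D3(BJ)/def2-SVP in the gas phase lies 27.4 kcal/mol under the calculated value. The step as a whole comes with a 5.1 kcal/mol reaction energy in electronic energy between the minima at the two ends of the path at B3LYP-D3(BJ)/def2-SVP in the gas phase. The saddle point has a single imaginary frequency of 543i cm-1, and the path has a single stage.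

Next, the geometry. For the new bond, the calculation sets C2-N7 measuring 1.45 Å at the product end of the path beside C2-N7 measuring 2.02 Å at the transition state. The forecast of 2.12 Å for C2-N7 is 0.10 Å longer than the calculated value and counts as a hit. Turn to the bond that links C6 and N7: the optimised structures have C6-N7 measuring 1.46 Å at the reactant end of the path and C6-N7 measuring 1.50 Å at the transition state. The forecast of 2.02 Å for C6-N7 is 0.52 Å longer than the calculated value. And the bond that C2 gives up? Here you find C2-N4 measuring 1.45 Å at the reactant end of the path and C2-N4 measuring 2.32 Å at the transition state. So the two partial bonds at C2 differ more in length than the forecaster pictured.

What moves in the imaginary mode? Of the stretching of the three forming and breaking bonds in the imaginary mode, C2-N7 makes up 73%. Of the stretching of the three forming and breaking bonds in the imaginary mode, C6-N7 makes up 6%.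

One convention for what comes now: by bond order is meant the Wiberg bond order in the IAO basis, by charge the IAO charge. Where do the two nitrogens stand? The calculation pairs N7 with a charge of -0.42 e at the reactant end of the path with N7 with a charge of -0.23 e at the transition state. On the other nitrogen you read N4 with a charge of -0.16 e at the reactant end of the path and N4 with a charge of -0.41 e at the transition state.

So how far has each bond come? C2-N7 has covered 46% of the way to its product bond order. C2-N4 has covered 60% of the way to its product bond order. C6-N7 has covered 10% of the way to its product bond order. Over the three, on average the three forming and breaking bonds stand at 39% of their change in bond order. The computed structure also has a synchronicity of 0.63 at the transition state. As to the look of the transition state, the blind forecast that the transition state would be central does not hold: the transition state is early.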